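`C[C@@:2](N)(C[CH:6]=[O:8])[CH:5]=O`

Let us put the reactant on the board and read it before we ask anything of it: `C[C@:2](N)([CH:5]=O)[CH2:3][CH:6]=O`. The quaternary carbon C2 carries a methyl group, an amino group, a formyl group whose carbon is C5, and a methylene arm. In the labels of channel 2 that methylene carbon is C3, and it is bonded to C6, the carbon of the other aldehyde. In the labels of channel 1 the oxygen on C6 is O8.

Now the fork. Channel 2 is `C[C@:2](N)([CH:5]=O)[CH2:3][CH:6]=O>>C[C:2](N)=[CH2:3].O=[CH:6][CH:5]=O`. There C2-C5 breaks, C3-C6 breaks and C5-C6 forms, and C2-C3 rises to a double bond. The product side holds two molecules, `C=C(C)N` and `O=CC=O`. Channel 1 is `C[C@@:2](N)(C[CH:6]=[O:8])[CH:5]=O>>C[C@@:2]1(N)C[C@H:6]1[O:8][CH:5]=O`. There C2-C5 breaks again, C2-C6 forms, C5-O8 forms, and C6-O8 drops to a single bond. The product is one molecule, `C[C@@]1(N)C[C@H]1OC=O`, with a three-membered ring that bears a formate group. At each saddle point the reacting atoms form a ring of four atoms.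

What would one say from the structures alone? A forecaster reasoned that in channel 1 the amino group on C2 would help that carbon as the formyl carbon leaves. It reasoned that the new carbon-oxygen bond should moderate that barrier as well. For channel 2 the forecaster argued that a four-centre fragmentation would be orbitally disfavoured, and that its transition state should be poorly stabilised. The forecaster expected that channel 1 would have the lower barrier, and that the gap between the two should be clear.

Before any energy goes on the board we fix our convention: unless something else is named, an energy here is an electronic energy at B3LYP-D3/TZVP in the gas phase, and a barrier is counted from the reactant as the data set optimised it on its own. The energies are the RGD1 data set's own, at B3LYP-D3/TZVP; the set assigned each saddle point to its reaction with a trained classifier and reports no path followed from any of them at a DFT level; bond orders and charges are ours, at B3LYP-D3(BJ)/def2-SVP on the data set's geometries. On which barrier lies where: the blind forecast that channel 1 would have the lower barrier does not hold: the barrier in electronic energy at B3LYP-D3/TZVP in the gas phase (above the reactant as the data set optimised it on its own) on channel 1, 74.6 kcal/mol, is higher than that on channel 2, 51.3 kcal/mol. As for the size of the gap, the blind forecast of 15.0 kcal/mol for the gap by which channel 1 would lie below the other, both barriers taken in electronic energy at B3LYP-D3/TZVP in the gas phase (above the reactant as the data set optimised it on its own), came out 38.3 kcal/mol too large.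

We write the difference between the two beside the arrows: the barrier in electronic energy at B3LYP-D3/TZVP in the gas phase (above the reactant as the data set optimised it on its own) of channel 2 lies 23.3 kcal/mol below that of channel 1. No winner is named among these channels: the data set holds further channels from this reactant that are not told here.

Next we compare the two sides of each arrow, where the reaction energy in electronic energy at B3LYP-D3/TZVP in the gas phase (between the molecules of the two sides, each as the data set optimised it on its own) on channel 2, 23.4 kcal/mol, is higher than that on channel 1, 7.9 kcal/mol.

Now we look inside the two saddle points, and for that we need one more convention: the charges are IAO charges and the bond orders are of Wiberg's kind, in the IAO basis, at B3LYP-D3(BJ)/def2-SVP on the data set's geometries. On where the saddle points stand between their two sides, the transition state is central in both channels. In channel 2, the three forming and breaking bonds have made 49% of their change in bond order on average at the transition state of channel 2. Within that four-atom ring, at the transition state of channel 2, C2-C5 is further along than C3-C6, and C5-C6 is further along than C3-C6 at the transition state of channel 2. Turning to channel 1, the three forming and breaking bonds have made 46% of their change in bond order on average at the transition state of channel 1. For the bond that breaks and the carbon-oxygen bond that forms, at the transition state of channel 1, C2-C5 is further along than C5-O8. How evenly do the bonds share the change in each ring? In the calculation the synchronicity at the transition state of channel 1, 0.81, is larger than that at the transition state of channel 2, 0.62.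

The charges remain. The calculation assigns a charge of 0.23 e on C2 at the transition state of channel 2, a charge of -0.31 e on C3 and a charge of 0.13 e on C5. In the other ring we find a charge of 0.07 e on C2 at the transition state of channel 1, a charge of 0.31 e on C5 and a charge of -0.48 e on O8. The atom that reacts in both rings, besides C2 and C5, is the aldehyde carbon C6, and there the charge on C6 at the transition state of channel 1, 0.24 e, is more positive than that at the transition state of channel 2, 0.16 e. Which charge on C6 goes with which barrier?

In this pair the lower barrier in electronic energy at B3LYP-D3/TZVP in the gas phase goes with the less positive charge on C6 at the transition state.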